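The forecaster thought of a very reactive electrophilic radical on seeing `COc1c2c(ccc1)C(=O)C(=CC2=O)Oc1cc[c:4]([cH:1][cH:8]1)OC.F[C:6](F)F>>F[C:6](F)(F)[C@@H:1]1[CH:8]=C(OC2C(=O)c3cccc(OC)c3C(=O)C=2)C=C[C:4]1OC`. What happens here is an addition of a small carbon radical to a carbon of a six-membered aromatic ring. What can be read off the drawing before any number is asked for? One bond forms, C1-C6, between the carbon of the trifluoromethyl radical and a ring carbon that carries hydrogen. C1 stands between C8 and C4, and C4 bears the methoxy group. The ring carbon opposite C4 bears the oxygen that links this ring to the rest of the substrate. In the product as drawn, C1 holds the trifluoromethyl group and its hydrogen, while the unpaired electron stands on C4. Two things have to be known: how high the barrier is, and how long C1-C6 is at the saddle point.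

The forecaster expected a strong new bond and an early transition state. The forecaster reasoned that the two oxygens should enrich the ring in electrons. It judged that the oxygen opposite C4 would be partly drained by the carbonyl system beyond it. It expected charge to flow from the ring into the electron-poor radical at the saddle point. The forecaster argued, mistakenly, that both oxygens would stabilise the adduct directly; only the methoxy oxygen on C4 can do so, since the linking oxygen stands meta to C1. It reasoned that such donors should ease the addition. It expected a positive barrier even so, since the ring would have to begin giving up its aromatic character. The forecaster inferred that an early transition state would keep C1-C6 long.

How high, then, is the barrier? Gas-phase electronic energy is meant, measured from the separate molecules. Energies and structures were produced by OrbMol v2 (a neural network potential). The addition faces a barrier that comes to 2.7 kcal/mol. The blind forecast of 2.0 kcal/mol for the barrier lies 0.7 kcal/mol under the calculated value. The barrier belongs to one initial conformer.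

What energy separates the two sides of the drawn equation? The calculation finds a reaction energy that comes to -22.1 kcal/mol between the isolated, relaxed molecules of the two sides.

What of the two ring bonds at C1, the ones whose computed order goes down? The optimised reactant has C4-C1 measuring 1.39 Å at the reactant end and C1-C8 at 1.39 Å at the path's start. The saddle point has C4-C1 of length 1.42 Å in the transition state and C1-C8 at 1.41 Å in the transition state. The product has C4-C1 of length 1.51 Å at the path's product end and C1-C8 at 1.50 Å at the product end of the path.

That leaves the one bond that forms, and the question of its length. The computed product has C1-C6 measuring 1.54 Å in the path's last minimum. The saddle point has a C1-C6 distance of 2.21 Å in the transition state. The guess of 2.35 Å for C1-C6 is 0.14 Å longer than the calculated value. The potential stands in for ωB97M-V in def2-TZVPD. To match DFT on similar steps, the energy of the separated reactants was raised by four tenths of a kcal/mol.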